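`C[C:11]1=[C:9](C=O)[C@H:5]2[O:7][C:10](=O)[C@:4]1(Cl)[CH:8]=[CH:3]2`

Let us stand at the board and read the bicycle as drawn. The carbocycle has six carbons, and a lactone bridge spans two of them. One bridgehead, C4, carries chlorine and is bonded to the carbonyl carbon C10. The other bridgehead, C5, carries a hydrogen and is bonded to the ring oxygen O7. Beside C4 sits C11 with its methyl group, and beside C5 sits C9 with the aldehyde group. A double bond joins C11 and C9, and a second double bond joins C8 and C3.

We write the step out in full: `C[C:11]1=[C:9](C=O)[C@H:5]2[O:7][C:10](=O)[C@:4]1(Cl)[CH:8]=[CH:3]2>>O=[C:10]=[O:7].C[c:11]1[c:4](Cl)[cH:8][cH:3][cH:5][c:9]1C=O`. As drawn, from left to right, this step is a retro-Diels-Alder loss of carbon dioxide from the bicyclic adduct of a 2-pyrone and an alkyne. Two bonds break, C4-C10 and C5-O7, and the carbocycle is left with its chlorine, methyl and aldehyde groups.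

What might we foresee from the drawing alone? The forecaster judged that this loss of carbon dioxide should need real heating. The forecaster expected the step to run downhill because the products would be an aromatic ring and a very stable gas.

Now we need a convention for the energies: unless something else is named, an energy here is an electronic energy at ωB97M-V/def2-TZVP on geometries from B3LYP-D3(BJ)/def2-SVP in the gas phase and a barrier is counted from the reactant at its lowest located minimum. How high is the climb? The calculation gives a 20.0 kcal/mol barrier at ωB97M-V/def2-TZVP//B3LYP-D3(BJ)/def2-SVP in the gas phase, in electronic energy, above the reactant at its lowest located minimum. The blind forecast of 26.0 kcal/mol for the barrier in electronic energy above the reactant at its lowest located minimum at ωB97M-V/def2-TZVP//B3LYP-D3(BJ)/def2-SVP in the gas phase came out 6.0 kcal/mol too high.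

Next we keep the geometries fixed and change the method on the same saddle point. The barrier in electronic energy above the reactant at its lowest located minimum in the gas phase, always with the saddle point and the minima on both sides as optimised at B3LYP-D3(BJ)/def2-SVP, comes to 14.9 kcal/mol at B3LYP-D3(BJ)/def2-SVP, 14.8 kcal/mol at B3LYP/6-31G(d), 18.3 kcal/mol at PBE0-D3(BJ)/def2-SVP and 20.0 kcal/mol at ωB97M-V/def2-TZVP. We can also take the shifts one at a time, each from the level that supplied the geometries. Set against B3LYP-D3(BJ)/def2-SVP, B3LYP/6-31G(d)//B3LYP-D3(BJ)/def2-SVP moves the barrier, counted from the reactant at its lowest located minimum, by 0.1 kcal/mol: the two values count as about the same; both barriers are in electronic energy in the gas phase. For the second comparison, set against B3LYP-D3(BJ)/def2-SVP, PBE0-D3(BJ)/def2-SVP//B3LYP-D3(BJ)/def2-SVP raises the barrier, counted from the reactant at its lowest located minimum, by 3.4 kcal/mol; both barriers are in electronic energy in the gas phase.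

Where does the step lead? The path ends with a -48.7 kcal/mol reaction energy at ωB97M-V/def2-TZVP//B3LYP-D3(BJ)/def2-SVP in the gas phase, in electronic energy, between the minima at the two ends of the path. The geometry's own level gives a -53.7 kcal/mol reaction energy at B3LYP-D3(BJ)/def2-SVP in the gas phase, in electronic energy, between the minima at the two ends of the path. The two sides come to a -43.7 kcal/mol reaction energy at ωB97M-V/def2-TZVP//B3LYP-D3(BJ)/def2-SVP in the gas phase, in electronic energy, between the separate, relaxed molecules of the two sides. The blind forecast of -50.0 kcal/mol for the reaction energy in electronic energy between the separate, relaxed molecules of the two sides at ωB97M-V/def2-TZVP//B3LYP-D3(BJ)/def2-SVP in the gas phase came out 6.3 kcal/mol too low.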